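I start with the drawing: `CC(C)O[C:5](=[O:2])[CH:10]=[C:6]=[O:1].[CH:4]#[CH:3]>>CC(C)O[c:5]1[o:2][cH:4][cH:3][c:6](=[O:1])[cH:10]1`. First thought of a blind forecaster on seeing this: it reasoned that the central ketene carbon C6 was highly electrophilic. The forecaster thought the empty orbital there was easy to reach.

I read the atoms before going on. O2 is the carbonyl oxygen of the ester, and it sits on C5. C5 also carries the isopropoxy group and is joined to C10. C10 is double-bonded to C6, and C6 is double-bonded to O1. The other molecule is two carbons, C3 and C4, joined by a triple bond. The step drawn here, read from left to right, is a [4+2] cycloaddition of an alpha-oxoketene with an alkyne to a 4H-pyran-4-one. Partner A is `CC(C)O[C:5](=[O:2])[CH:10]=[C:6]=[O:1]`, which bears O1, O2, C5, C6 and C10, and partner B is `[CH:4]#[CH:3]`, which bears C3 and C4. Two bonds form, O2-C4 and C6-C3. The product has a six-membered ring.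

Back to the forecaster's line of thought. The forecaster expected C3 to find C6 readily. It judged O2 a much weaker partner for C4. It expected C6-C3 to be the tight contact at the transition state. It expected O2-C4 to stay much longer there.

What about the height of the barrier? The forecaster reasoned that the isopropoxy group on C5 would donate into the four-atom chain and lift its highest occupied orbital. It judged the alkyne an unpolarized, poor partner. It reasoned that this mismatch would hold the reaction back. It also counted the entropy lost when two small molecules come together. The bending of the linear alkyne was thought to add to the cost. From all this it inferred a figure for the barrier.

And the look of the transition state? The forecaster pictured one bond substantially formed and the other barely started. It pictured the acetylene only partly bent. The forecaster concluded that the transition state would be central overall.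

I commit those guesses to memory and turn to the calculation. The path has a single stage.

I go to the saddle point and take the carbon-carbon contact. The optimised structure has C6-C3 at 2.08 Å at the transition state. The forecast of 2.15 Å for C6-C3 is 0.07 Å longer than the calculated value and counts as a hit. Ring closure brings C6-C3 at 1.48 Å at the product end of the path.

Now the carbon-oxygen contact. The calculation places O2-C4 at 2.17 Å at the transition state. The forecast of 2.60 Å for O2-C4 is 0.43 Å longer than the calculated value. Ring closure brings O2-C4 at 1.36 Å at the product end of the path.

Distances are settled, so I ask how far the electrons have moved. Bond orders are Wiberg bond orders in the IAO basis and charges are IAO charges, at B3LYP-D3(BJ)/def2-SVP. In the chain of partner A I read O2-C5 with a bond order of 1.55 at the transition state, C5-C10 with a bond order of 1.17 and C10-C6 with a bond order of 1.47. The ketene end has C6-O1 with a bond order of 1.92, and partner B has C4-C3 with a bond order of 2.54. The new contacts are next. The bond order of O2-C4 at the transition state, 0.19, is smaller than that of C6-C3, 0.34. O2-C4 has made 17% of its change in bond order at the transition state, and C6-C3 has made 32% of its change in bond order. The two forming bonds have made 25% of their change in bond order on average. The saddle point also has a synchronicity of 0.70 at the transition state. The blind forecast that the transition state would be central does not hold: the transition state is early.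

I turn to energies. What follows is free energy (low modes after Grimme, 1 M) at M06-2X/def2-TZVP on geometries from B3LYP-D3(BJ)/def2-SVP in the gas phase wherever nothing else is named, with each barrier counted from the separated molecules.

The frontier orbitals of the two molecules come in here. Partner A has the HOMO of partner A at -7.2 eV at B3LYP-D3(BJ)/def2-SVP and the LUMO of partner A at -1.7 eV at B3LYP-D3(BJ)/def2-SVP. Partner B has the HOMO of partner B at -8.0 eV at B3LYP-D3(BJ)/def2-SVP and the LUMO of partner B at 1.0 eV at B3LYP-D3(BJ)/def2-SVP. The gap from the HOMO of partner A to the LUMO of partner B at B3LYP-D3(BJ)/def2-SVP, 8.2 eV, is larger than the gap from the HOMO of partner B to the LUMO of partner A at B3LYP-D3(BJ)/def2-SVP, 6.3 eV. What moves at the saddle point? Partner B has given up 0.13 e of charge at the transition state, and partner A has taken up 0.13 e of charge at the transition state.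

What does reaching that shape cost? Partner A needs 17.9 kcal/mol of electronic energy to distort partner A into its transition-state shape at B3LYP-D3(BJ)/def2-SVP in the gas phase. Partner B needs 9.4 kcal/mol of electronic energy to distort partner B into its transition-state shape at B3LYP-D3(BJ)/def2-SVP in the gas phase. Between them stands an electronic interaction energy of -10.0 kcal/mol between the two distorted partners at the transition state at B3LYP-D3(BJ)/def2-SVP in the gas phase. The electronic climb comes out as a barrier of 17.4 kcal/mol in electronic energy above the separated molecules at B3LYP-D3(BJ)/def2-SVP in the gas phase.

I look at the far end of the step before the last number. The two sides differ by a reaction energy in free energy (low modes after Grimme, 1 M) between the separate, relaxed molecules of the two sides at M06-2X/def2-TZVP//B3LYP-D3(BJ)/def2-SVP in the gas phase that comes to -29.1 kcal/mol.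

One number remains, and I have been heading for it all along. The calculation arrives at a barrier of 36.1 kcal/mol in free energy (low modes after Grimme, 1 M) above the separated molecules at M06-2X/def2-TZVP//B3LYP-D3(BJ)/def2-SVP in the gas phase. The blind forecast of 30.0 kcal/mol for the barrier in free energy (low modes after Grimme, 1 M) above the separated molecules at M06-2X/def2-TZVP//B3LYP-D3(BJ)/def2-SVP in the gas phase lies 6.1 kcal/mol under the calculated value.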